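Question: in the step `C[C:6](C)=[O+:4][O-:9].N#CCCCCC[OH:8]>>C[C:6](C)([O:4][OH:9])[O:8]CCCCCC#N`, which bonds change, what does the transition state look like, and how high is the barrier?

Partner A is `C[C:6](C)=[O+:4][O-:9]`, which bears O4, C6 and O9, and partner B is `N#CCCCCC[OH:8]`, which bears H8 and O8. The frontier orbitals open the answer: the calculation places the HOMO of partner A at -6.0 eV at B3LYP-D3(BJ)/def2-SVP and the LUMO of partner A at -1.6 eV at B3LYP-D3(BJ)/def2-SVP. Partner B has the HOMO of partner B at -7.4 eV at B3LYP-D3(BJ)/def2-SVP and the LUMO of partner B at 0.7 eV at B3LYP-D3(BJ)/def2-SVP. Which pairing of a filled with an empty orbital lies closer? The gap from the HOMO of partner B to the LUMO of partner A at B3LYP-D3(BJ)/def2-SVP, 5.8 eV, is smaller than the gap from the HOMO of partner A to the LUMO of partner B at B3LYP-D3(BJ)/def2-SVP, 6.7 eV.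

The step drawn here, read from left to right, is an addition of the O-H bond of a single water or alcohol molecule across a carbonyl oxide, computed in the gas phase.

The structures show what has to change. In partner A, C6 carries two methyl groups and a double bond to O4, which bears a positive formal charge and holds the negatively charged O9. Partner B has a hydroxyl group at one end of its chain and a cyano group at the other. Two bonds must form, C6-O8 and O9-H8, and O8-H8 must break. C6-O4 drops to a single bond.

Does the path pass through an intermediate? The path runs in one stage. The optimised saddle point has lengths of 2.07 Å for C6-O8 and 1.35 Å for O9-H8 and 1.12 Å for O8-H8 at the transition state. The ends of the path offer the reference values: an O8-H8 distance of 0.99 Å at the reactant end of the path, a C6-O8 distance of 1.42 Å at the product end of the path and an O9-H8 distance of 0.98 Å.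

How far has each bond come? Here charges are IAO charges and bond orders are Wiberg bond orders in the IAO basis, at B3LYP-D3(BJ)/def2-SVP. Along the path O9-H8 and O8-H8 change together, and at the transition state, O9-H8 and O8-H8 are about equally far along. The three forming and breaking bonds have made 29% of their change in bond order on average at the transition state, and this is an early transition state. The drawn double bond C6-O4 shows a C6-O4 bond order of 1.34 at the transition state.

What does it cost to reach this structure? The setting, unless another is named: electronic energy, PBE0-D3(BJ)/def2-SVP//B3LYP-D3(BJ)/def2-SVP, the gas phase, with a barrier measured from the complex of the two partners. Bending each partner into shape comes first: the electronic distortion energy of partner A at B3LYP-D3(BJ)/def2-SVP in the gas phase, 17.8 kcal/mol, is larger than that of partner B, 13.8 kcal/mol. Against that stands an electronic interaction energy of -42.0 kcal/mol between the two distorted partners at the transition state at B3LYP-D3(BJ)/def2-SVP in the gas phase. The step then has a barrier of 9.5 kcal/mol above the complex of the two partners, in electronic energy at PBE0-D3(BJ)/def2-SVP//B3LYP-D3(BJ)/def2-SVP in the gas phase. Where does the step end? It ends with a reaction energy that comes to -25.9 kcal/mol between the minima at the two ends of the path, in electronic energy at PBE0-D3(BJ)/def2-SVP//B3LYP-D3(BJ)/def2-SVP in the gas phase.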